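Look at the two molecules on the board, `C[Si](C)(C)C[N:2]=[N+:5]=[N-:6]` and `C[CH:9]=[CH2:3]`. In the azide, N2 carries the trimethylsilylmethyl group, N5 stands in the middle of the chain and N6 is the bare terminal nitrogen. In propene, C9 carries the methyl group and C3 is the unsubstituted methylene end.

What can these two do? Each end of the azide can bond to one end of the alkene, and you can pair them in two ways. One path, drawn as `C[Si](C)(C)C[N:2]=[N+:5]=[N-:6].C[CH:9]=[CH2:3]>>C[Si](C)(C)C[N:2]1[N:5]=[N:6][CH2:3][C@@H:9]1C`, puts the substituted carbon at the substituted nitrogen: N2-C9 forms and N6-C3 forms, giving `C[C@H]1CN=NN1C[Si](C)(C)C`. The other path, drawn as `C[Si](C)(C)C[N:2]=[N+:5]=[N-:6].C[CH:9]=[CH2:3]>>C[Si](C)(C)C[N:2]1[N:5]=[N:6][C@@H:9](C)[CH2:3]1`, puts the substituted carbon at the terminal nitrogen: N2-C3 forms and N6-C9 forms, giving `C[C@H:9]1[CH2:3][N:2](C[Si](C)(C)C)[N:5]=[N:6]1`. Either way a ring of five atoms closes, and C9-C3 and N2-N5 each drop to a single bond. Now compare the two rings. In one, the two groups stand on the bonded ring atoms N2 and C9; in the other, C3 lies between N2 and C9.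

So what would you expect from the structures alone? The forecaster reasoned that the methyl group would push electron density toward C3. It reasoned that C9 would then be the carbon better able to accept electron density. The forecaster argued that N6 would be the end most willing to receive electrons from the alkene, and that N2 would be the better partner for the electron-poor carbon. The forecaster judged that this matching would pair C3 with N6 and C9 with N2. The two groups should approach each other on that path, and the forecaster expected that to trim the electronic preference. The forecaster expected that the path placing the substituted carbon at the substituted nitrogen would have the lower barrier.

Now to the energies: energies are given in electronic energy at ωB97M-V/def2-TZVP//B3LYP-D3(BJ)/def2-SVP in the gas phase and a barrier is counted from the separated molecules, unless something else is named. The blind forecast that the substituted carbon at substituted nitrogen path would have the lower barrier does not hold: the barrier in electronic energy above the separated molecules at ωB97M-V/def2-TZVP//B3LYP-D3(BJ)/def2-SVP in the gas phase on the substituted carbon at substituted nitrogen path, 18.9 kcal/mol, and that on the substituted carbon at terminal nitrogen path, 19.5 kcal/mol, are about the same.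

Next, follow each path to its transition state, where the reacting atoms form a ring of five atoms. By bond order is meant the Wiberg bond order in the IAO basis, at B3LYP-D3(BJ)/def2-SVP. What do the new bonds look like there? The optimised structure shows 2.16 Å for N2-C9 and 2.17 Å for N6-C3 at the transition state of the substituted carbon at substituted nitrogen path. At the transition state of the substituted carbon at substituted nitrogen path, N6-C3 and N2-C9 are about equally far along. Turn to the other path: its saddle point has 2.15 Å for N2-C3 and 2.18 Å for N6-C9 at the transition state of the substituted carbon at terminal nitrogen path. How far have the two paths come by then? The transition state is early in both paths, and the two paths are about the same in the mean share of their change in bond order that the two forming bonds have made and the synchronicity, all at the transition state.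

What gap separates the two barriers? The barrier in electronic energy above the separated molecules at ωB97M-V/def2-TZVP//B3LYP-D3(BJ)/def2-SVP in the gas phase of the substituted carbon at terminal nitrogen path and that of the substituted carbon at substituted nitrogen path lie 0.6 kcal/mol apart, which counts as about the same. The substituted carbon at substituted nitrogen path and the substituted carbon at terminal nitrogen path lie too close to name a winner.

And the products? For these two rings, the reaction energy in electronic energy between the separate, relaxed molecules of the two sides at ωB97M-V/def2-TZVP//B3LYP-D3(BJ)/def2-SVP in the gas phase on the substituted carbon at substituted nitrogen path, -33.6 kcal/mol, and that on the substituted carbon at terminal nitrogen path, -33.6 kcal/mol, are about the same. Finally, take the method behind the geometries: the barrier in electronic energy above the separated molecules at B3LYP-D3(BJ)/def2-SVP in the gas phase on the substituted carbon at substituted nitrogen path, 13.2 kcal/mol, and that on the substituted carbon at terminal nitrogen path, 13.8 kcal/mol, are about the same.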